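How high is the barrier of this step, and which number do I quote for it?

Look at the drawn reaction before anything else: `COC(=O)[C:2]1=[C:5](C#N)[C@@H:9]2O[C@H:3]1[CH:6]=[CH:7]2>>COC(=O)[c:2]1[c:5](C#N)[cH:9]o[cH:3]1.[CH:7]#[CH:6]`. The ester group sits on C2 and the cyano group on C5, and a double bond joins these two carbons. C2 is bonded to the bridgehead C3, and C5 is bonded to the bridgehead C9. One oxygen bridges C3 and C9. C6 and C7 form the second bridge, and they carry only hydrogen. The bonds that break are C9-C7 and C3-C6. C6 and C7 leave as acetylene, and the remaining atoms stay in the furan ring.

As drawn, from left to right, this step is a retro-Diels-Alder loss of an alkyne from a 7-oxanorbornadiene to a furan.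

Now think about what to anticipate from these structures. The forecaster reasoned that the new furan ring and its conjugated ester and cyano groups would pay for the step. It thought that acetylene would take back part of that gain. The forecaster expected a clear release of energy on balance. The forecaster reasoned that both breaking bonds would have to weaken before the furan ring paid anything back. It expected the ester and cyano groups to ease that climb somewhat.

Let us turn to the calculation and take the numbers patiently, one at a time. Energies are given in electronic energy at ωB97M-V/def2-TZVP//B3LYP-D3(BJ)/def2-SVP in the gas phase, unless something else is named, and a barrier is counted from the reactant at its lowest located minimum. The starting point is the bare saddle point, and the calculation finds a 41.4 kcal/mol barrier in electronic energy above the reactant at its lowest located minimum at ωB97M-V/def2-TZVP//B3LYP-D3(BJ)/def2-SVP in the gas phase. The blind forecast of 34.0 kcal/mol for the barrier in electronic energy above the reactant at its lowest located minimum at ωB97M-V/def2-TZVP//B3LYP-D3(BJ)/def2-SVP in the gas phase came out 7.4 kcal/mol too low.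

Every number from here on describes that same saddle point, and each one only counts its energy in another way. Zero-point energy is the vibrational energy that a molecule keeps even at absolute zero. With that term included, the step has a 38.1 kcal/mol barrier in electronic energy with zero-point energy above the reactant at its lowest located minimum at ωB97M-V/def2-TZVP//B3LYP-D3(BJ)/def2-SVP in the gas phase. Enthalpy comes next, with a 38.7 kcal/mol barrier in enthalpy above the reactant at its lowest located minimum at ωB97M-V/def2-TZVP//B3LYP-D3(BJ)/def2-SVP in the gas phase. Free energy then gives a 37.6 kcal/mol barrier in free energy (harmonic, 1 atm) above the reactant at its lowest located minimum at ωB97M-V/def2-TZVP//B3LYP-D3(BJ)/def2-SVP in the gas phase. Treating the low modes after Grimme leaves a 37.6 kcal/mol barrier in free energy (low modes after Grimme, 1 atm) above the reactant at its lowest located minimum at ωB97M-V/def2-TZVP//B3LYP-D3(BJ)/def2-SVP in the gas phase. Changing only the standard state gives a 37.6 kcal/mol barrier in free energy (harmonic, 1 M) above the reactant at its lowest located minimum at ωB97M-V/def2-TZVP//B3LYP-D3(BJ)/def2-SVP in the gas phase. With both choices made, the step has a 37.6 kcal/mol barrier in free energy (low modes after Grimme, 1 M) above the reactant at its lowest located minimum at ωB97M-V/def2-TZVP//B3LYP-D3(BJ)/def2-SVP in the gas phase. So when you quote a barrier, name its kind of energy along with it.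

Where does the step lead?

The path has a 12.4 kcal/mol reaction energy in electronic energy between the minima at the two ends of the path at ωB97M-V/def2-TZVP//B3LYP-D3(BJ)/def2-SVP in the gas phase. The same minima show a 9.7 kcal/mol reaction energy in electronic energy between the minima at the two ends of the path at B3LYP-D3(BJ)/def2-SVP in the gas phase. The two sides have a 16.6 kcal/mol reaction energy in electronic energy between the separate, relaxed molecules of the two sides at ωB97M-V/def2-TZVP//B3LYP-D3(BJ)/def2-SVP in the gas phase. The blind forecast of -20.0 kcal/mol for the reaction energy in electronic energy between the separate, relaxed molecules of the two sides at ωB97M-V/def2-TZVP//B3LYP-D3(BJ)/def2-SVP in the gas phase came out 36.6 kcal/mol too low.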